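`COc1ccccc1[S@:6](=O)[O:4][CH2:7][C:5]#[CH:8]`

Sulfur S6 carries an aryl ring with a methoxy group in the ortho position, one oxo oxygen and the oxygen O4, and on O4 stands the methylene carbon C7 of a propargyl chain, as drawn in `COc1ccccc1[S@:6](=O)[O:4][CH2:7][C:5]#[CH:8]>>COc1ccccc1[S@@:6](=O)([CH:8]=[C:5]=[CH2:7])=[O:4]`. As drawn, from left to right, this step is a [2,3] rearrangement of a propargyl sulfinate to an allenyl sulfone. In the reactant, C7 is bonded to the alkyne carbon C5, and C5 is joined by a triple bond to C8, the end of the chain, which bears one hydrogen. S6 has three bonded neighbours on the left of the arrow and four on the right. The new bond C8-S6 forms between that chain end and sulfur. The C7-O4 bond breaks at the methylene end of the chain. O4-S6 rises to a double bond, and the sulfur of the product bears two oxo oxygens. Along the chain, C5-C7 rises to a double bond. C8-C5, triple in the reactant, is a double bond in the product, and the two double bonds meet at C5 in the allene. At the saddle point the reacting atoms S6, O4, C7, C5 and C8 form a ring of five atoms. A barrier is counted from the reactant at its lowest located minimum; a solvent model enters by single points alone, on the geometries optimised in the gas phase; all barriers rest on electronic energies from B3LYP-D3(BJ)/def2-SVP. From the gas phase to a conductor-like polarizable continuum model of acetonitrile this step's barrier goes from 31.8 kcal/mol to 30.5 kcal/mol: the change of medium shifts the barrier by -1.3 kcal/mol. Taking the 79 counted steps of the class together, a median shift of -1.9 kcal/mol is found, and a span of -3.1 kcal/mol to -1.3 kcal/mol for eight of ten; this step, itself counted, lies at the upper edge of that span. When a further step of the class is taken up, take 1.9 kcal/mol off its barrier in the gas phase to estimate the one in the conductor-like model of acetonitrile; that estimate has a margin of 1.2 kcal/mol, the span's greatest distance from the median; that margin is on the change of medium alone; with 1.2 kcal/mol of margin on 1.9 kcal/mol, eight cases of ten share the sign of the shift, while its size runs from -3.1 kcal/mol to -1.3 kcal/mol. Worked through for this step, 31.8 kcal/mol less 1.9 kcal/mol equals 29.9 kcal/mol; the calculation in the conductor-like model of acetonitrile gives 30.5 kcal/mol, a distance of 0.6 kcal/mol, inside the margin; with nothing taken off the gap would be 1.3 kcal/mol.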